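`CC(=O)[C:8]#[N+:5][O-:1].CO/[CH:6]=[CH:4]\C`

Let us start with the ring. Five atoms carry the whole event: O1, N5 and C8 from one molecule, C6 and C4 from the other. We write the reaction on the board as `CC(=O)[C:8]#[N+:5][O-:1].CO/[CH:6]=[CH:4]\C>>CO[C@H:6]1[C:8](C(C)=O)=[N:5][O:1][C@H:4]1C`.

The three-atom piece is `CC(=O)[C:8]#[N+:5][O-:1]`. Here C8 bears an acetyl group and is drawn with a triple bond to N5, N5 carries the formal positive charge, and O1 carries the formal negative one. The two-atom piece is `CO/[CH:6]=[CH:4]\C`. In it C6 bears the methoxy group, C4 bears a methyl group, and the two are joined by a double bond.

What has to happen to reach `CO[C@H:6]1[C:8](C(C)=O)=[N:5][O:1][C@H:4]1C`? C8-C6 forms. O1-C4 forms. C8-N5 drops to a double bond, and C6-C4 drops to a single bond. The product is a five-membered ring in which the methoxy carbon sits next to the acetyl-bearing carbon, and the methyl carbon sits next to the ring oxygen.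

So we have questions for the path. Where along the bond changes does the energy reach its top? How long are the two new contacts there, and what bond order does each carry? Do the bonds change in one sweep, or is there a pause between them?

We need our conventions on the board now. For the energies, unless something else is named, an energy here is an electronic energy at B3LYP-D3(BJ)/def2-SVP in the gas phase, and a barrier is counted from the complex of the two partners. For the bookkeeping of the bonds, the charges are IAO charges and the bond orders are of Wiberg's kind, in the IAO basis.

We now walk from the reactant end. At the start of the stretch we look at the two gaps across which the ring must close, the carbon-carbon one and the oxygen-carbon one. The calculation finds that at 4% of the stretch of the path in which the bonds change the electronic energy at B3LYP-D3(BJ)/def2-SVP in the gas phase is 12.1 kcal/mol above the complex of the two partners, with C8-C6 at 2.51 Å (bond order 0.07), O1-C4 at 2.71 Å (0.05).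

Next we want the top of the profile, and we keep our eyes on the same two contacts. On the location, the transition state lies at 28% of the stretch of the path in which the bonds change. In the optimised saddle-point structure, at 28% of the stretch of the path in which the bonds change the electronic energy at B3LYP-D3(BJ)/def2-SVP in the gas phase is 16.0 kcal/mol above the complex of the two partners, with C8-C6 at 2.22 Å (bond order 0.27), O1-C4 at 2.47 Å (0.17). As for the character of that point, judged by how far the bond changes have come, the transition state is early.

Then the question of the sweep. For the carbon-carbon contact, C8-C6 reaches half of its change at 43% of the stretch of the path in which the bonds change. For the oxygen-carbon contact, O1-C4 reaches half of its change at 56% of that stretch. On the overall form of the event, along the path the bonds change in one stage.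

One look at the product side, where the ring is closing. There, at 74% of the stretch of the path in which the bonds change the electronic energy at B3LYP-D3(BJ)/def2-SVP in the gas phase is 8.8 kcal/mol below the complex of the two partners, with C8-C6 at 1.68 Å (bond order 0.85), O1-C4 at 1.99 Å (0.61).

What remains is the height of the climb, and we write both values side by side. The path itself comes out with a 16.0 kcal/mol barrier in electronic energy above the complex of the two partners at B3LYP-D3(BJ)/def2-SVP in the gas phase. A single-point energy on the same geometries yields a 19.8 kcal/mol barrier in electronic energy above the complex of the two partners at ωB97M-V/def2-TZVP//B3LYP-D3(BJ)/def2-SVP in the gas phase.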